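`O=[C:1]1[C@@H:2]2[C:6](c3ccccc3)=[CH:11][C@H:4]([O:9]1)[C:8](CO)=[CH:10]2`

The bonds to watch are C2-C1 and C4-O9, in the reaction `O=[C:1]1[C@@H:2]2[C:6](c3ccccc3)=[CH:11][C@H:4]([O:9]1)[C:8](CO)=[CH:10]2>>O=[C:1]=[O:9].OC[c:8]1[cH:4][cH:11][c:6](-c2ccccc2)[cH:2][cH:10]1`. The step drawn here, read from left to right, is a retro-Diels-Alder loss of carbon dioxide from the bicyclic adduct of a 2-pyrone and an alkyne. The reactant is a bicycle with two bridgehead carbons, C2 and C4, each bearing one hydrogen. Three bridges join them. One is the lactone bridge: C2 is bonded to the carbonyl carbon C1, C1 to the ring oxygen O9, and O9 to C4. The second bridge runs from C2 through C6 and C11 to C4, with a double bond between C6 and C11; C6 bears the phenyl group and C11 a hydrogen. The third bridge runs from C2 through C10 and C8 to C4, with a double bond between C10 and C8; C8 bears the hydroxymethyl group and C10 a hydrogen. The two carbon bridges and the bridgeheads make up a six-membered carbon ring with two double bonds, and that ring is closed in the reactant.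

C2-C1 breaks and C4-O9 breaks, and the lactone bridge leaves as one unit. These two are all the bonds that break, and the drawing shows no new connection between atoms. C1 keeps its carbonyl oxygen, and O9-C1 rises to a double bond, which makes carbon dioxide. The six-membered carbon ring stays and becomes a benzene ring: C2-C6, C2-C10, C11-C4 and C4-C8 gain double-bond character, while C6-C11 and C10-C8 drop in order to ring bonds of that benzene. The former bridgeheads C2 and C4 are now ring carbons bearing one hydrogen each, and the phenyl group on C6 and the hydroxymethyl group on C8 stand para to each other.

Counted from the reactant at its lowest located minimum; in this class one molecule passes through the saddle point; all at B3LYP-D3(BJ)/def2-SVP, geometries and harmonic frequencies too, as an ideal gas at 298.15 K and 1 atm. The Gibbs free energy of activation is the electronic barrier plus the changes in zero-point energy and thermal enthalpy, plus the entropy term, which is minus the temperature times the change in entropy. This reaction's barrier: 14.3 kcal/mol in electronic energy, 12.5 kcal/mol in free energy; the correction is -1.8 kcal/mol. One molecule keeps its translation and nearly all its rotation: the entropy term alone comes to -0.2 kcal/mol. Four in five of 163 counted reactions of the class show a correction from -2.2 kcal/mol to -1.5 kcal/mol, median -1.9 kcal/mol; here it lies inside that range. Among these reactions a correction of -1.9 kcal/mol brought the electronic barrier to the one in free energy, within a margin of 0.4 kcal/mol, in at least four cases in five. Here: 14.3 kcal/mol less 1.9 kcal/mol leaves 12.4 kcal/mol, against 12.5 kcal/mol computed: 0.1 kcal/mol apart, inside the margin.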